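In `[CH2:8]=[S+:6][O-:3].CC/[CH:9]=[CH:1]/C=O>>CC[C@@H:9]1[O:3][S:6][CH2:8][C@H:1]1C=O`, a formyl group sits on C1 and an ethyl group on C9 of the alkene, while C8 of the other reactant is a methylene end, bearing two hydrogens and doubly bonded to S6. The step drawn here, read from left to right, is a 1,3-dipolar cycloaddition of a sulfine (a thiocarbonyl oxide) to an alkene. In the sulfine, S6 stands between C8 and O3, with a formal positive charge on S6 and a formal negative charge on O3. The alkene is an open-chain aldehyde of five carbons. The product is an uncharged, saturated five-membered ring of O3, S6, C8, C1 and C9, an oxathiolane with formyl and ethyl substituents. On the product side, C8-C1 and O3-C9 are new bonds. C8-S6 drops to a single bond, and C1-C9 drops to a single bond. In the product, C1 and C9 are stereocentres, each bearing one hydrogen and drawn with a defined configuration, and C8 is a ring methylene. One set of geometries, optimised at B3LYP-D3(BJ)/def2-SVP, serves both levels; electronic energies in the gas phase are used throughout; each reaction energy is taken between the separate, relaxed molecules of the two sides. At B3LYP/def2-SVP this step's reaction energy is -34.7 kcal/mol; at B3LYP-D3(BJ)/def2-SVP it is -41.2 kcal/mol, a shift of -6.5 kcal/mol. For this class (512 counted steps), the same change of level shifts the reaction energy by -9.6 kcal/mol in the median, by -11.6 kcal/mol to -7.4 kcal/mol in eight of ten; this step, one of those counted, lies over that span. On a further step of the class, take 9.6 kcal/mol off the value at B3LYP/def2-SVP, and the result estimates that step's reaction energy at B3LYP-D3(BJ)/def2-SVP, with a margin of 2.2 kcal/mol (how far that span reaches from its median); it is the shift's spread that the margin measures: how near either level comes to the true value is another matter. Applied to this step, the rule turns -34.7 kcal/mol into -44.3 kcal/mol (less 9.6 kcal/mol); at B3LYP-D3(BJ)/def2-SVP the calculation gives -41.2 kcal/mol, 3.1 kcal/mol away, outside the margin. The def2-SVP basis is too small for the bonds of oxidised sulfur. On the same geometries the more reliable ωB97M-V/def2-TZVP gives this step a reaction energy of -33.4 kcal/mol.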